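`N#CCC/[C:1]([CH2:3]CC#N)=[O+:5]/[O-:9]>>N#CCC/[C:1](=[CH:3]/CC#N)[O:5][OH:9]`

`CCC/[C:1]([CH2:3]CC)=[O+:5]/[O-:9]>>CCC/[C:1](=[CH:3]/CC)[O:5][OH:9]`

The two reactions drawn here belong to one class: read from left to right, each is a 1,4-shift of a hydrogen from the syn alkyl group of a carbonyl oxide to its end oxygen.

The two structures differ in the group on C3: a cyanomethyl group in the cyanomethyl member, an ethyl group in the ethyl member. The chain on the other side of C1 carries the same difference at its end, as a cyanoethyl group in the cyanomethyl member and a propyl group in the ethyl member, and each reactant therefore bears two identical chains on C1. Each reactant is a carbonyl oxide: C1 is doubly bonded to O5, which bears a formal positive charge, and O5 is bonded to O9, which bears a formal negative charge. C3 is joined to C1 and holds H3. In both reactions the H3-C3 bond breaks and the H3-O9 bond forms. In the same step the C3-C1 bond rises to a double bond and the C1-O5 bond drops to a single bond. The varied group thus stands directly on C3, an atom that gives up H3 and is bonded to C1. Each product is an alkenyl hydroperoxide, uncharged, in which O9 carries the former H3 and C1 carries O5.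

Both members' barriers are counted from the reactant at its lowest located minimum; the numbers compared are electronic energies at B3LYP-D3(BJ)/def2-SVP; a gap is called only where it is larger than 1.0 kcal/mol; both media are asked on one set of geometries, optimised in the gas phase. For the cyanomethyl member the barrier in the gas phase is 18.8 kcal/mol, for the ethyl member it is 18.4 kcal/mol; at 0.4 kcal/mol apart the two are too close to call. In a conductor-like polarizable continuum model of acetonitrile the calculation gives 20.4 kcal/mol for the cyanomethyl member and 21.6 kcal/mol for the ethyl member; the cyanomethyl member's is the lower by 1.2 kcal/mol. With the change of medium the cyanomethyl member's barrier moves by +1.6 kcal/mol and the ethyl member's by +3.2 kcal/mol; the gap, the ethyl member's barrier less the cyanomethyl member's, goes from -0.4 kcal/mol to +1.2 kcal/mol: a move of 1.6 kcal/mol. Over 82 counted pairs, made of 38 reactions of this class, a barrier's move has a median size of 2.2 kcal/mol, a gap's move one of 0.9 kcal/mol, and eight of ten gaps move by no more than 1.9 kcal/mol; 54 of the pairs have a gap that is called in the gas phase: in the conductor-like model of acetonitrile the order is kept in 46 of these, turned round in 1 and too close to call in 7; this pair is one of those counted. Should a further pair of this class come up, the gap in the gas phase stands for the gap in the conductor-like model of acetonitrile, give or take 1.9 kcal/mol in eight cases of ten; a single barrier is another matter: its median move, 2.2 kcal/mol, is at least twice the gap's, 0.9 kcal/mol; what is counted is how the change of medium carries through a pair, not the error of the continuum model. This pair's gap moves by 1.6 kcal/mol, within the 1.9 kcal/mol that eight of ten keep; in the gas phase the two are too close to call; in the conductor-like model of acetonitrile the cyanomethyl member has the lower barrier.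

How often such an estimate holds was counted on some computed cases of the class; for further cases it may hold less often.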